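`C[C:9]#[N+:6][S-:3].C[C:7](C)=[CH:1]c1ccoc1>>C[C:9]1=[N:6][S:3][C@H:1](c2ccoc2)[C:7]1(C)C`

`C[C:9]#[N+:6][S-:3].C[C:7](C)=[CH:1]CC#N>>C[C:9]1=[N:6][S:3][C@H:1](CC#N)[C:7]1(C)C`

The two reactions drawn here belong to one class: read from left to right, each is a 1,3-dipolar cycloaddition of a nitrile sulfide to an alkene.

The single change between the two drawings is the group on C1 of the alkene: a 3-furyl group in the 3-furyl member, a cyanomethyl group in the cyanomethyl member. The nitrile sulfide is the same molecule in both, a chain of C9, N6 and S3 with a methyl group on C9, a triple bond C9-N6, a formal plus on N6 and a formal minus on S3. Each alkene has a double bond C7-C1, two methyl groups on C7, and one hydrogen on C1 beside the varied group. Two bonds form in each reaction: C9-C7 and S3-C1. No bond breaks outright. C7-C1 drops to a single bond, and C9-N6 is drawn double in the product. The varied group sits directly on C1, an atom that gains a bond. In the 3-furyl member a carbon of the furan ring is bonded to C1; in the cyanomethyl member a methylene carbon is bonded to C1 and carries the cyano group. The furan ring and the cyano group are drawn unchanged on both sides. Each product is a neutral five-membered ring holding one sulfur, one nitrogen and three carbons. Round the ring the atoms run S3, N6, C9, C7, C1. C1 is a stereocentre there, carrying the varied group.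

One set of geometries, from B3LYP-D3(BJ)/def2-SVP, serves both levels; at 1.0 kcal/mol or less a gap counts as too close to call; electronic energy and the gas phase hold for every barrier here; the two barriers have one kind of zero: the separated molecules.

For the 3-furyl member the barrier at B3LYP-D3(BJ)/def2-SVP is 9.2 kcal/mol, for the cyanomethyl member it is 7.2 kcal/mol, a gap of 2.0 kcal/mol with the cyanomethyl member as the lower.

At ωB97M-V/def2-TZVP the calculation gives 14.6 kcal/mol for the 3-furyl member and 12.2 kcal/mol for the cyanomethyl member; between the two lies a gap of 2.4 kcal/mol, the cyanomethyl member being the lower.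

Going from B3LYP-D3(BJ)/def2-SVP to ωB97M-V/def2-TZVP, the barrier of the 3-furyl member moves by +5.4 kcal/mol, that of the cyanomethyl member by +5.0 kcal/mol; the gap between the two, counted as the cyanomethyl member's barrier less the 3-furyl member's, changes from -2.0 kcal/mol to -2.4 kcal/mol, by 0.4 kcal/mol.

Taking the counted pairs of the class together, 522 pairs of 364 reactions, a barrier's move has a median size of 5.1 kcal/mol, a gap's move one of 0.4 kcal/mol, and eight of ten gaps move by no more than 0.8 kcal/mol; 284 of the pairs have a gap that is called at B3LYP-D3(BJ)/def2-SVP: at ωB97M-V/def2-TZVP the order is kept in 243 of these, turned round in none and too close to call in 41; the count holds this pair too.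

As for a further pair of this class, the gap at ωB97M-V/def2-TZVP is estimated as the gap at B3LYP-D3(BJ)/def2-SVP, plus or minus 0.8 kcal/mol in eight cases of ten; the barriers themselves move at least twice as far: 5.1 kcal/mol in the median against 0.4 kcal/mol; none of these numbers says how accurate either level is.

For this pair the gap's move is 0.4 kcal/mol: within the 0.8 kcal/mol of eight in ten; and the order stands: the lower barrier is the cyanomethyl member's at B3LYP-D3(BJ)/def2-SVP and at ωB97M-V/def2-TZVP.

How often such an estimate holds was counted on some computed cases of the class; for further cases it may hold less often.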